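Reacting atoms and what stands on them, read straight off the drawing: `O=[C:5]([N:6]=[N+:7]=[N-:4])[c:8]1ccccc1C1CCCC1>>[N:4]#[N:7].O=[C:5]=[N:6][c:8]1ccccc1C1CCCC1`. As drawn, from left to right, this step is a Curtius rearrangement. The left side is a single molecule, an acyl azide on a benzene ring. C5 is a carbonyl carbon with three neighbours: its oxygen, N6 and the ring carbon C8. N6 is the inner end of the azide chain, which runs from N6 through N7 to N4. N7 carries the formal plus charge and N4 the formal minus charge. C8 belongs to the six-membered benzene ring and bears no hydrogen. The ring carbon next to C8 bears a cyclopentyl group, a saturated five-membered ring. The right side has two molecules. One is dinitrogen, made up of N4 and N7. The other is an aryl isocyanate, in which N6 is bonded to C5 and C8, and C5 is bonded to the oxygen and to N6 alone. Neither product carries a formal charge. As for the drawn changes, C8-N6 is the new bond. C8-C5 breaks: C8 passes from C5 to N6, and the benzene ring with its cyclopentyl group ends up on nitrogen. N6-N7 breaks as well, and this cuts the azide chain in two. C5-N6 rises to a double bond. N7-N4 rises to a triple bond. One set of geometries, optimised at B3LYP-D3(BJ)/def2-SVP, serves both levels; by reaction energy is meant the difference between the separate, relaxed molecules of the two sides; the energies are electronic, in the gas phase. At B3LYP/def2-SVP this step's reaction energy is -49.5 kcal/mol; at B3LYP-D3(BJ)/def2-SVP it is -46.9 kcal/mol, a shift of +2.6 kcal/mol. In this class, with 224 steps counted, the same change of level shifts the reaction energy by +3.2 kcal/mol in the median, by +2.4 kcal/mol to +3.8 kcal/mol in eight of ten; among those counted, this step lies inside that span. With a further step of this class in hand, add 3.2 kcal/mol to the value at B3LYP/def2-SVP, and the result estimates that step's reaction energy at B3LYP-D3(BJ)/def2-SVP, allowing 0.8 kcal/mol, as far as that span reaches from the median; what the margin covers is the shift's spread among the counted steps, not the error of either level. Applied to this step, the rule turns -49.5 kcal/mol into -46.3 kcal/mol (plus 3.2 kcal/mol); the calculation at B3LYP-D3(BJ)/def2-SVP has -46.9 kcal/mol; the two values lie 0.6 kcal/mol apart, inside the margin. On the same geometries the more reliable ωB97M-V/def2-TZVP gives this step a reaction energy of -56.3 kcal/mol.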